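Which bonds have to change in `c12c(c(cc(C(C)(C)C)c2)F)c(n(-c2c(CO)c(ccn2)-c2nn(C)c(c(N(C[CH:9]=[CH2:4])C(=O)[C@@H]3C[C@@H]3F)[c:6]2)=O)nc1)=O>>c1c(F)c2c(=O)n(-c3c(CO)c(-c4[c:6]5[C@H:9](CN(c5c(n(n4)C)=O)C([C@@H]4C[C@@H]4F)=O)[CH2:4])ccn3)ncc2cc1C(C)(C)C`? C9-C6 has to form, and nothing is drawn as breaking. C4-C9, a double bond in the reactant, turns into a single bond in the product. The reaction is a five-membered ring closure by an aryl radical onto an allyl group.

What sits on the reacting atoms? C6 is a ring carbon that bears no hydrogen. One neighbour carries the pyridine ring and the other carries the amide nitrogen. That nitrogen also holds the allyl group and the fluorocyclopropanecarbonyl group. C9 is the inner alkene carbon, joined to the methylene next to nitrogen, and C4 is the terminal carbon. In the product, C4 is a methylene radical carbon.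

Two things have to be known about the geometry. How far apart are C9 and C6 in the transition state? The calculation returns C9-C6 at 2.34 Å in the transition structure, against C9-C6 at 1.53 Å at the end of the path. And what of the alkene bond? The optimised structures give C4-C9 at 1.33 Å at the path's start, C4-C9 at 1.34 Å at the saddle point and C4-C9 at 1.48 Å at the path's product end.

The energies remain to be asked about, and their terms need stating. For these, barriers count from the minimum at the start of the path, in gas-phase electronic energy. The neural network potential OrbMol v2 yielded both geometries and energies. How high is the barrier to this ring closure? The step faces a 1.7 kcal/mol barrier. Where does the step finish? It has a reaction energy of -35.1 kcal/mol, between the path's two minima. One initial conformer stands behind the barrier. The potential was trained to match ωB97M-V/def2-TZVPD.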